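`C1CCC([C:9]([CH:8]=[C:4]=[O:10])=[O:3])C1.C[C:1]#[CH:7]>>C[c:1]1[c:4](=[O:10])[cH:8][c:9](C2CCCC2)[o:3][cH:7]1`

`COC(OC)[C:9](=[O:3])[CH:8]=[C:4]=[O:10].C[C:1]#[CH:7]>>COC(OC)[c:9]1[o:3][cH:7][c:1](C)[c:4](=[O:10])[cH:8]1`

Taken from left to right as drawn, each of the two reactions is a [4+2] cycloaddition of an alpha-oxoketene with an alkyne to a 4H-pyran-4-one.

The single change between the two structures is the group on C9: a cyclopentyl ring in the cyclopentyl member, a carbon bearing two methoxy groups and one hydrogen in the dimethoxymethyl member. On the left-hand side of each member stand two molecules, the alpha-oxoketene and the alkyne. In the alpha-oxoketene, C9 carries a double bond to O3 and a single bond to C8, and C8 is doubly bonded to C4, which is doubly bonded to O10. The alkyne has a triple bond C7-C1, with a methyl group on C1 and a hydrogen on C7. The right-hand side of each member is one molecule holding a six-membered ring. That ring runs from O3 through C7, C1, C4, C8 and C9 back to O3. Two bonds are new on the right in both members: O3-C7 and C4-C1. No pair of atoms bonded on the left stands unbonded on the right. On the right, O3-C9 and C8-C4 are single bonds, while C9-C8 and C7-C1 are double bonds. The changed group sits on C9 on both sides. C9 is an atom whose bonds change; it takes part in neither new bond, and it is bonded to O3, one end of O3-C7.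

Either member's reaction energy is a difference between the separate, relaxed molecules of the two sides: right-hand side less left-hand side; the reaction energies compared are electronic ones, for the gas phase; the four numbers rest on the structures optimised at B3LYP-D3(BJ)/def2-SVP; which member has the lower, that is the more negative, reaction energy is said only for differences above 1.0 kcal/mol.

For the reaction energy at B3LYP-D3(BJ)/def2-SVP the calculation returns -62.3 kcal/mol for the cyclopentyl member and -59.9 kcal/mol for the dimethoxymethyl member; the two differ by 2.4 kcal/mol, with the cyclopentyl member the lower.

At ωB97M-V/def2-TZVP, -56.3 kcal/mol is computed as the reaction energy of the cyclopentyl member, -55.3 kcal/mol as that of the dimethoxymethyl member; the two differ by 1.0 kcal/mol: too close to call.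

Run the dimethoxymethyl member's reaction forwards and the cyclopentyl member's backwards, on paper: the energy of that exchange is the dimethoxymethyl member's reaction energy less the cyclopentyl member's.

The cyclopentyl member's reaction energy shifts by +6.0 kcal/mol between B3LYP-D3(BJ)/def2-SVP and ωB97M-V/def2-TZVP; the dimethoxymethyl member's shifts by +4.6 kcal/mol: the difference goes from +2.4 kcal/mol to +1.0 kcal/mol, a change of 1.4 kcal/mol.

Within the class (335 counted pairs from 231 reactions), the median sizes are 6.0 kcal/mol for the shift of a reaction energy and 0.6 kcal/mol for the change of a difference; in eight pairs out of ten the change stays at 1.4 kcal/mol or less; 218 pairs can be ranked at B3LYP-D3(BJ)/def2-SVP, and at ωB97M-V/def2-TZVP the ranking is unchanged in 195, reversed in none and lost, as too close, in 23; this pair is one of the pairs counted for the class.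

If a further pair from the class is to be judged, the difference at ωB97M-V/def2-TZVP can be put equal to the one at B3LYP-D3(BJ)/def2-SVP, a rule that is off by 1.4 kcal/mol or less eight times out of ten; in 195 of the 218 ranked pairs the lower member stays the same; a difference changes by 0.6 kcal/mol in the median, a reaction energy on its own shifts by 6.0 kcal/mol: at least twice as much; the counts compare one setting with the other and give no verdict on either level.

For this pair the rule is off by 1.4 kcal/mol, a miss within the 1.4 kcal/mol that covers eight pairs in ten; the cyclopentyl member lies lower at B3LYP-D3(BJ)/def2-SVP, while at ωB97M-V/def2-TZVP no lower member can be named.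

How often such an estimate holds was counted on some computed cases of the class; for further cases it may hold less often.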